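Start with the groups on the reacting atoms, as the reaction draws them: `Fc1ccc([C:1]#[N+:3][O-:7])cc1.COC(=O)[C:8]#[C:4]C(F)(F)F>>COC(=O)[c:8]1[o:7][n:3][c:1](-c2ccc(F)cc2)[c:4]1C(F)(F)F`. C1 carries a benzene ring with a fluorine para to the point of attachment, C4 carries a trifluoromethyl group, and C8 carries a methyl ester group, joined through its carbonyl carbon.

As drawn, from left to right, this step is a 1,3-dipolar cycloaddition of a nitrile oxide to an alkyne.

What is the left-hand molecule, then? It is `[O-:7][N+:3]#[C:1]c1ccc(F)cc1`, an aryl nitrile oxide, and you read its reacting chain as C1, N3, O7. C1 is triple-bonded to N3, and N3 is singly bonded to O7. As drawn, N3 has a formal positive charge and O7 a formal negative charge, and O7 has no other neighbour.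

And the partner? It is `COC(=O)[C:8]#[C:4]C(F)(F)F`, an alkyne with a substituent on each end and no hydrogen on either alkyne carbon. C4 and C8 are joined by the triple bond. You can see that the two ends differ, so two pairings of the ends can be drawn.

Which pairing does this reaction show? Carbon meets the trifluoromethyl end: the new bond C1-C4 forms. Oxygen meets the ester end: the new bond O7-C8 forms. Those are the two bonds that form. The triple bond C1-N3 drops to a double bond, and the triple bond C4-C8 drops to a double bond.

What do you have in the product, `COC(=O)[c:8]1[o:7][n:3][c:1](-c2ccc(F)cc2)[c:4]1C(F)(F)F`? It is an isoxazole, whose new ring runs through O7, N3, C1, C4 and C8, with the formal charges gone. C1 now bears the aryl group and a ring bond to C4, C4 bears the trifluoromethyl group, and C8 bears the ester group and a ring bond to O7.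

B3LYP-D3(BJ)/def2-SVP for energies, geometries and harmonic frequencies alike, ideal gases at 298.15 K and 1 atm each; in this class two molecules meet at the saddle point, and barriers count from the separated molecules.

The Gibbs free energy of activation is the electronic barrier plus the changes in zero-point energy and thermal enthalpy, plus the entropy term, which is minus the temperature times the change in entropy.

In electronic energy 4.9 kcal/mol, in free energy 19.0 kcal/mol: this reaction's correction comes to +14.1 kcal/mol.

The entropy term alone comes to +13.9 kcal/mol: at the saddle point two molecules move as one unit, and free motion has turned into vibration.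

Over 118 counted reactions of the class: a median of +13.4 kcal/mol, +11.8 kcal/mol to +15.2 kcal/mol for four in five; here it lies inside that range.

A margin of 1.8 kcal/mol around the electronic barrier plus 13.4 kcal/mol took in at least four in five of these reactions: keep it for a further reaction.

Here: 4.9 kcal/mol plus 13.4 kcal/mol makes 18.3 kcal/mol, against 19.0 kcal/mol computed: 0.7 kcal/mol apart, inside the margin.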